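Right, what do I have on the page? `COc1cccc(/[CH:9]=[N+:6](/C)[O-:1])c1.FC[C:5]#[CH:2]>>COc1cccc([C@H:9]2[N:6](C)[O:1][C:5](CF)=[CH:2]2)c1`

C9 carries one hydrogen and an aryl ring, and that ring has a methoxy group meta to C9. N6 sits next to C9 and carries a methyl group. It also has the formal positive charge. O1 hangs on N6 and has the formal negative charge. So the left molecule has three atoms in a row, C9, N6 and O1, with a double bond between C9 and N6. On the other molecule, C2 is the terminal alkyne carbon and carries one hydrogen. C5 is its neighbour and carries the fluoromethyl group. C2-C5 is drawn triple on the left and double on the right.

The step drawn here, read from left to right, is a 1,3-dipolar cycloaddition of a nitrone to an alkyne.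

Now the drawn changes. C9 has to join C2. O1 has to join C5. Two bonds form, C9-C2 and O1-C5. C9-N6 drops to a single bond. The formal charges on N6 and O1 are gone on the right. The product holds a five-membered ring with nitrogen and oxygen side by side. The fluoromethyl group ends up on the ring carbon bonded to oxygen, and the aryl ring on the ring carbon bonded to nitrogen.

I fix my terms. Unless something else is named, barriers are counted from the complex of the two partners and given in electronic energy, in the gas phase, at B3LYP-D3(BJ)/def2-SVP. And by bond order is meant the Wiberg bond order in the IAO basis.

I start at the reactant end, with C9-C2 and O1-C5. In the calculation, 3% of the way along the stretch of the path in which the bonds change, the electronic energy at B3LYP-D3(BJ)/def2-SVP in the gas phase lies 7.4 kcal/mol above the complex of the two partners; C9-C2 measures 2.62 Å (bond order 0.06), O1-C5 measures 2.48 Å (0.06).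

Where does the transition state lie? 41% of the stretch of the path in which the bonds change lies before the transition state.

How high does it stand? The calculation gives a 16.7 kcal/mol barrier at B3LYP-D3(BJ)/def2-SVP in the gas phase, in electronic energy, above the complex of the two partners. Beside it stands an 18.8 kcal/mol barrier at ωB97M-V/def2-TZVP//B3LYP-D3(BJ)/def2-SVP in the gas phase, in electronic energy, above the complex of the two partners.

Is this transition state early or late? At the transition state the two forming bonds stand, on average, at 33% of their change in bond order; under 40% counts as early and over 60% as late, so it is early; the per cent of the stretch measures something else, the place on the way.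

The path runs in one stage.

I read C9-C2 and O1-C5 again. Then, on the computed path, 96% of the way along the stretch of the path in which the bonds change, the electronic energy at B3LYP-D3(BJ)/def2-SVP in the gas phase lies 23.5 kcal/mol below the complex of the two partners; C9-C2 measures 1.57 Å (bond order 0.95), O1-C5 measures 1.47 Å (0.95).

From the point at 96% of that stretch the energy has 13.4 kcal/mol yet to fall to the minimum at the product end of the path. The whole step comes to a -36.9 kcal/mol reaction energy at B3LYP-D3(BJ)/def2-SVP in the gas phase, in electronic energy, between the minima at the two ends of the path.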